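At the reactant end of the path no bond has started to change, and two molecules stand side by side: the amine borane `[BH3-:6][NH3+:1]` and the ketone `Fc1cc(F)cc([C:2](C(F)F)=[O:9])c1`. The step as drawn is `[BH3-:6][NH3+:1].Fc1cc(F)cc([C:2](C(F)F)=[O:9])c1>>[BH2:6][NH2:1].Fc1cc(F)cc([C@H:2](C(F)F)[OH:9])c1`. As drawn, from left to right, this step is a transfer of two hydrogens from an amine borane to a carbonyl group.

What stands on the reacting atoms of the amine borane? B6 and N1 are joined by a single bond. B6 carries three hydrogens, one of them H6, and a formal negative charge. N1 carries three hydrogens, one of them H1, and a formal positive charge. Neither atom bears a carbon group, and hydrogens are the only substituents on this molecule.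

What stands on the reacting atoms of the ketone? C2 is the carbonyl carbon, and O9 is the carbonyl oxygen, joined to it by a double bond. O9 carries nothing else, and C2 carries no hydrogen. Beside O9, two carbon groups sit on C2. One is a difluoromethyl group, whose carbon bears two fluorines and one hydrogen. The other is a six-membered aromatic ring with two fluorines, each meta to C2. Both ortho positions and the para position of that ring hold hydrogen.

Which bonds break, and which form? Two bonds break and two form. H6 moves from boron to carbon: B6-H6 breaks and H6-C2 forms. H1 moves from nitrogen to oxygen: H1-N1 breaks and H1-O9 forms. C2-O9 drops to a single bond. The two hydrogens start on neighbouring atoms and end on neighbouring atoms.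

What stands at the far end of the path? One product is `[BH2:6][NH2:1]`, in which B6 and N1 remain joined, each with two hydrogens and neither with a formal charge. The other is the alcohol `Fc1cc(F)cc([C@H:2](C(F)F)[OH:9])c1`. In it C2 has four single bonds, to the former H6, to O9, to the difluoromethyl group and to the fluorinated ring, and it is drawn as a stereocentre of one configuration. O9 now carries the former H1 as a hydroxyl group.

A bond's progress is the share made of its change in Wiberg bond order from end to end of the path; the energies, electronic, in the gas phase, at B3LYP-D3(BJ)/def2-SVP, count from the complex of the two partners. The step has a barrier of 6.0 kcal/mol and a reaction energy of -22.0 kcal/mol. The saddle point has H1-O9 at 1.44 Å (bond order 0.24), H6-C2 at 1.42 Å (bond order 0.39), H1-N1 at 1.11 Å (bond order 0.65) and B6-H6 at 1.36 Å (bond order 0.52).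

The 235 steps of its class, computed alike, have a median of 38% for how far the four forming and breaking bonds have come at the saddle point, and eight of ten lie between 34% and 40%; here it is 34% on the mean: this step lies at the lower edge of that span, within a point of its end. Halved at the median of their reaction energies, -17.5 kcal/mol, these steps show a median of 36% at the saddle points of the more downhill half and of 39% in the other half: in this class the bonds have come less far at the saddle points of the more downhill steps; this step is of the more downhill half. Its class beside two others computed alike, in the order of their median reaction energies; each gives that median and the median of how far the bonds have come at the saddle points: 73 steps of the kind a 1,5-electrocyclisation of a C-vinyl nitrile ylide: -42.9 kcal/mol, 25%; this step's own class, 235 steps: -17.5 kcal/mol, 38%; 78 steps of the kind a [2,3]-sigmatropic rearrangement of a propargylic sulfenate to an allenyl sulfoxide: +4.1 kcal/mol, 50%. Eight of ten or more of the steps of this step's class keep within 4 points of its median; allow for as much on a next step of the class; less far the more downhill that next step is. At the more reliable ωB97M-V/def2-TZVP the median reaction energy for the 1,5-electrocyclisation of a C-vinyl nitrile ylide would be about -51 kcal/mol in place of -42.9 kcal/mol. At ωB97M-V/def2-TZVP the median reaction energy for the [2,3]-sigmatropic rearrangement of a propargylic sulfenate to an allenyl sulfoxide would be about -4 kcal/mol in place of +4.1 kcal/mol, so over half of the steps counted for it are downhill, not uphill.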